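`[CH:6]#[N+:7][O-:3].O=C[C:8](Cl)=[CH2:4]`

Two bonds have to be made in this step: C6-C4 forms between the carbon end of `[CH:6]#[N+:7][O-:3]` and the methylene carbon of `[CH2:4]=[C:8](Cl)C=O`, and O3-C8 forms between the oxide oxygen and the carbon that bears the chlorine and the formyl group. Within the two reactants nothing is cut outright. The triple bond C6-N7 is drawn as a double bond in the product, and C4-C8 drops to a single bond. With labels, the whole change is `[CH:6]#[N+:7][O-:3].O=C[C:8](Cl)=[CH2:4]>>O=C[C@@:8]1(Cl)[O:3][N:7]=[CH:6][CH2:4]1`. The product `O=C[C@:8]1(Cl)[CH2:4][CH:6]=[N:7][O:3]1` contains a ring of five atoms, O3, N7, C6, C4 and C8, with C8 as a new stereocentre. At the saddle point the reacting atoms likewise form a ring of five atoms.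

The saddle point and the minima on both sides of it were optimised at B3LYP-D3(BJ)/def2-SVP; every other level discussed below is a single point on those geometries. Two matters are open. How high is the barrier at the level of the geometries, and what does each of the other levels make of it? How far does each of them stand from the starting value? On the convention of the energies, what follows is electronic energy at B3LYP-D3(BJ)/def2-SVP in the gas phase wherever nothing else is named, with each barrier counted from the separated molecules.

For the climb from the two free reactants to the saddle point, the calculation gives a barrier in electronic energy above the separated molecules at B3LYP-D3(BJ)/def2-SVP in the gas phase that comes to 5.9 kcal/mol. Taking the remaining levels one name after another, the calculation gives a barrier in electronic energy above the separated molecules at B3LYP/def2-SVP//B3LYP-D3(BJ)/def2-SVP in the gas phase that comes to 11.2 kcal/mol. Next in the series, the calculation yields a barrier in electronic energy above the separated molecules at PBE0-D3(BJ)/def2-TZVP//B3LYP-D3(BJ)/def2-SVP in the gas phase that comes to 7.4 kcal/mol. The calculation then gives a barrier in electronic energy above the separated molecules at M06-2X/def2-TZVP//B3LYP-D3(BJ)/def2-SVP in the gas phase that comes to 13.1 kcal/mol. With the fifth level, the calculation returns a barrier in electronic energy above the separated molecules at ωB97X-D/6-311+G(d,p)//B3LYP-D3(BJ)/def2-SVP in the gas phase that comes to 11.3 kcal/mol. The sixth level completes the set, and here the calculation gives a barrier in electronic energy above the separated molecules at ωB97X-D/def2-TZVP//B3LYP-D3(BJ)/def2-SVP in the gas phase that comes to 12.7 kcal/mol.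

The reaction energies form a separate matter. For ring formation the calculation gives a -42.9 kcal/mol reaction energy in electronic energy between the separate, relaxed molecules of the two sides at B3LYP-D3(BJ)/def2-SVP in the gas phase. The calculation also gives a -38.1 kcal/mol reaction energy in electronic energy between the separate, relaxed molecules of the two sides at B3LYP/def2-SVP//B3LYP-D3(BJ)/def2-SVP in the gas phase. For the next level it finds a -47.8 kcal/mol reaction energy in electronic energy between the separate, relaxed molecules of the two sides at PBE0-D3(BJ)/def2-TZVP//B3LYP-D3(BJ)/def2-SVP in the gas phase. It continues with a -46.4 kcal/mol reaction energy in electronic energy between the separate, relaxed molecules of the two sides at M06-2X/def2-TZVP//B3LYP-D3(BJ)/def2-SVP in the gas phase. The last two entries of the calculation are a -47.0 kcal/mol reaction energy in electronic energy between the separate, relaxed molecules of the two sides at ωB97X-D/6-311+G(d,p)//B3LYP-D3(BJ)/def2-SVP in the gas phase and a -45.1 kcal/mol reaction energy in electronic energy between the separate, relaxed molecules of the two sides at ωB97X-D/def2-TZVP//B3LYP-D3(BJ)/def2-SVP in the gas phase.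

What remains is the distance of each barrier from that of the geometries' own level, in the same sequence. According to the calculation, in electronic energy in the gas phase, the change from B3LYP-D3(BJ)/def2-SVP to B3LYP/def2-SVP//B3LYP-D3(BJ)/def2-SVP raises the barrier, counted from the separated molecules, by 5.3 kcal/mol. By the same reckoning, in electronic energy in the gas phase, the change from B3LYP-D3(BJ)/def2-SVP to PBE0-D3(BJ)/def2-TZVP//B3LYP-D3(BJ)/def2-SVP raises the barrier, counted from the separated molecules, by 1.5 kcal/mol. The calculation further finds that in electronic energy in the gas phase, the change from B3LYP-D3(BJ)/def2-SVP to M06-2X/def2-TZVP//B3LYP-D3(BJ)/def2-SVP raises the barrier, counted from the separated molecules, by 7.2 kcal/mol. For the fifth level the calculation finds that in electronic energy in the gas phase, the change from B3LYP-D3(BJ)/def2-SVP to ωB97X-D/6-311+G(d,p)//B3LYP-D3(BJ)/def2-SVP raises the barrier, counted from the separated molecules, by 5.4 kcal/mol. For the sixth, the calculation finds that in electronic energy in the gas phase, the change from B3LYP-D3(BJ)/def2-SVP to ωB97X-D/def2-TZVP//B3LYP-D3(BJ)/def2-SVP raises the barrier, counted from the separated molecules, by 6.8 kcal/mol.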